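`c1coc([C:11](=[CH2:10])/[CH:6]=[CH:5]\[CH:7]=[CH:4]/[CH3:9])c1`

A: Look at the two ends of the chain as drawn. C11 carries the furan ring and the methylene carbon C10. At the other end, C9 is a methyl carbon on C4, and H9 is one of its hydrogens. C6, C5 and C7 link C11 to C4. The step is `c1coc([C:11](=[CH2:10])/[CH:6]=[CH:5]\[CH:7]=[CH:4]/[CH3:9])c1>>c1coc(/[C:11]([CH3:10])=[CH:6]/[CH:5]=[CH:7]\[CH:4]=[CH2:9])c1`

B: What changes as drawn?

A: H9-C9 breaks and H9-C10 forms. C9-C4, C7-C5 and C6-C11 each rise to a double bond, while C4-C7, C5-C6 and C11-C10 each drop to a single bond. As drawn, from left to right, this step is a [1,7]-sigmatropic hydrogen shift.

B: What would one expect from the structures alone?

A: The forecaster reasoned that H9 would pass through a bridging arrangement roughly midway between C9 and C10. It concluded that the breaking and the forming should run in concert with neither bond clearly ahead. The forecaster expected a central saddle and a single smooth path with no plateau.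

B: And the height of that saddle?

A: The forecaster reasoned that orbital symmetry would allow the shift; it thought that coiling the chain would keep the barrier above that of a simple conformational change. It guessed a barrier from these two considerations.

B: What does the calculation rest on?

A: Unless something else is named, an energy here is an electronic energy at B3LYP-D3(BJ)/def2-SVP in the gas phase, and a barrier is counted from the minimum at the reactant end of the path. The bond orders are of Wiberg's kind, in the IAO basis.

B: Then follow H9. Where does it stand on the way to C10?

A: For H9 between C9 and C10, at 23% of the stretch of the path in which the bonds change the electronic energy at B3LYP-D3(BJ)/def2-SVP in the gas phase is 7.1 kcal/mol above the minimum at the reactant end of the path, with H9-C10 at 1.77 Å (bond order 0.10), H9-C9 at 1.12 Å (0.83).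

B: Where does the transition state lie?

A: The transition state comes at 51% of the stretch of the path in which the bonds change. The blind forecast that the transition state would be central holds: the two forming and breaking bonds have made 50% of their change in bond order at the transition state, on average: by that measure (under 40% early, over 60% late) it is central; where it lies on the way, in per cent of the stretch, is another measure.

B: How high does it stand?

A: The calculation offers a barrier of 23.7 kcal/mol in electronic energy above the minimum at the reactant end of the path at ωB97M-V/def2-TZVP//B3LYP-D3(BJ)/def2-SVP in the gas phase. Beside it comes a barrier of 15.2 kcal/mol in electronic energy above the minimum at the reactant end of the path at B3LYP-D3(BJ)/def2-SVP in the gas phase. The blind forecast of 22.0 kcal/mol for the barrier in electronic energy above the minimum at the reactant end of the path at B3LYP-D3(BJ)/def2-SVP in the gas phase was 6.8 kcal/mol too high.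

B: What can be said of the sequence of H9-C9 and H9-C10?

A: At the transition state, H9-C9 and H9-C10 are about equally far along. H9-C9 reaches half of its change at 51% of the stretch of the path in which the bonds change, and H9-C10 reaches half of its change at 52% of that stretch. Concerning the order of events, the blind forecast that the two bonds would change together along the path is left without a verdict here.

B: And the profile as a whole?

A: The forecast that the path would run in one stage holds: the path has a single stage.

B: Past the saddle, where do H9-C10 and H9-C9 stand?

A: At 96% of the stretch of the path in which the bonds change the electronic energy at B3LYP-D3(BJ)/def2-SVP in the gas phase is 3.6 kcal/mol above the minimum at the reactant end of the path, with H9-C10 at 1.11 Å (bond order 0.87), H9-C9 at 1.93 Å (0.06). The point at 96% of that stretch is not the path's end: its energy stands 3.7 kcal/mol above the minimum at the product end of the path. The step has a -0.1 kcal/mol reaction energy in electronic energy between the minima at the two ends of the path at B3LYP-D3(BJ)/def2-SVP in the gas phase.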